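In `COC(=O)C[N+:1](=[CH2:2])[O-:8].C[C:9]#[CH:4]>>COC(=O)C[N:1]1[CH2:2][CH:4]=[C:9](C)[O:8]1`, the groups on and next to the reacting atoms can be read off the structures. The nitrone `[CH2:2]=[N+:1]([O-:8])CC(=O)OC` has three reacting atoms in a row: C2, N1 and O8. C2 is a methylene end, bearing two hydrogens and joined to N1 by a double bond. N1 carries the formal positive charge and a third substituent, a methylene group that links it to a methyl ester. The ester group stands one carbon away from N1 and on no reacting atom. O8 is terminal, bears the formal negative charge and is joined to N1 by a single bond. The alkyne `[CH:4]#[C:9]C` has two reacting atoms, joined by the triple bond C4-C9. C4 is the terminal carbon and bears one hydrogen; C9 bears the methyl group. As drawn, from left to right, this step is a 1,3-dipolar cycloaddition of a nitrone to an alkyne. As drawn, the methylene end C2 joins the terminal carbon C4, and the oxygen O8 joins the methyl-bearing carbon C9. Two bonds form, C2-C4 and O8-C9. C2-N1 drops to a single bond. C4-C9, a triple bond in the alkyne, is a double bond in the product `COC(=O)C[N:1]1[CH2:2][CH:4]=[C:9](C)[O:8]1`. The new ring in this product has five members: N1, C2, C4, C9 and O8. N1 and O8 carry no formal charge in it; N1 bears the methylene group of the ester side chain, C2 two hydrogens, C4 one hydrogen and C9 the methyl group. Geometries from B3LYP-D3(BJ)/def2-SVP; on them electronic energies in the gas phase, barriers from the separated molecules. The barrier of this step: 5.5 kcal/mol at B3LYP-D3(BJ)/def2-SVP; 10.3 kcal/mol at B3LYP-D3(BJ)/def2-TZVP; the move, +4.8 kcal/mol. Over 194 steps of the class, computed alike, that change has a median of +4.6 kcal/mol; its middle eight tenths run from +3.8 kcal/mol to +5.4 kcal/mol: this step lies inside that span. For a next step of this class computed alike: add the class's median to the barrier at B3LYP-D3(BJ)/def2-SVP and allow for 0.8 kcal/mol: so near the sum came to the barrier at B3LYP-D3(BJ)/def2-TZVP in eight of ten or more of these steps. Held against this step: the sum, 10.1 kcal/mol, lies 0.2 kcal/mol from the barrier at B3LYP-D3(BJ)/def2-TZVP, 10.3 kcal/mol: inside the allowance.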